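`C=CC[N:5]=[N+:8]=[N-:9].C[C:3]#[C:2]c1ccco1`

Five atoms make the ring in which the bonds change: N5, N8, N9, C3 and C2. I write the step down and read it from left to right: `C=CC[N:5]=[N+:8]=[N-:9].C[C:3]#[C:2]c1ccco1>>C=CC[n:5]1[n:8][n:9][c:3](C)[c:2]1-c1ccco1`

The step drawn here, read from left to right, is a 1,3-dipolar cycloaddition of an azide to an alkyne.

I take the left side. The azide is the chain N5, N8, N9. N8 carries the positive formal charge and N9 the negative one. N5 carries the carbon chain that ends in the alkene. So N5 and N9 are the two ends of the azide. The alkyne gives me C3 and C2, joined by a triple bond. C3 carries the methyl group. C2 carries the furan ring.

Now the right side. N5 is bonded to C2. N9 is bonded to C3. So two bonds form, N5-C2 and N9-C3, and a ring closes. I find no bond that breaks. N8 stays bonded to N5 and N9. C2 stays bonded to C3. The formal charges are gone. The new ring holds three nitrogen atoms and two carbon atoms. The furan ring and the alkene chain stay outside it as side groups. The methyl group stays outside it too.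

That settles the drawing, and I commit to that reading. I turn to the path, and I fix my terms. For the path, unless the sentence names something else, read every energy as electronic energy at B3LYP-D3(BJ)/def2-SVP in the gas phase and every barrier as measured from the complex of the two partners. For the bonds, the bond orders are of Wiberg's kind, in the IAO basis and the charges are IAO charges.

I look at the two pairs of atoms, N5 with C2 and N9 with C3. The point at 1% of the stretch of the path in which the bonds change has an electronic energy at B3LYP-D3(BJ)/def2-SVP in the gas phase of 13.0 kcal/mol above the complex of the two partners, with 2.50 Å for N5-C2 (bond order 0.07), 2.52 Å for N9-C3 (0.07).

Where does the transition state lie? The transition state is reached at 30% of the stretch of the path in which the bonds change.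

How high does it stand? The calculation gives a 19.5 kcal/mol barrier at B3LYP-D3(BJ)/def2-SVP in the gas phase, in electronic energy, above the complex of the two partners. Beside it comes a 23.4 kcal/mol barrier at ωB97M-V/def2-TZVP//B3LYP-D3(BJ)/def2-SVP in the gas phase, in electronic energy, above the complex of the two partners.

How far have the bond changes come at that point? Judged by how far the bond changes have come at the transition state, 22% on average (under 40% early, over 60% late), the transition state is early; the per cent of the stretch says where it lies on the way, which is another measure.

I note the form of the change as well. Along the path the bonds change in one stage.

What stands at N5 and C2, and at N9 and C3, further along the path? The point at 75% of the stretch of the path in which the bonds change has an electronic energy at B3LYP-D3(BJ)/def2-SVP in the gas phase of 18.1 kcal/mol below the complex of the two partners, with 1.79 Å for N5-C2 (bond order 0.85), 1.52 Å for N9-C3 (1.07).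

The point at 75% of that stretch is not the path's end: its energy stands 50.3 kcal/mol above the minimum at the product end of the path. The step has a reaction energy of -68.4 kcal/mol at B3LYP-D3(BJ)/def2-SVP in the gas phase, in electronic energy, between the minima at the two ends of the path.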